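A carbon bearing an imine group, an oxygen and a nitrogen of a nitrogen-nitrogen double bond are the reacting atoms of the rearrangement `[H]/N=[CH:3]/[O:6]N(C)/[N:7]=[N:2]\[H]>>[H]/N=[CH:3]/[N+:7](N(C)[O-:6])=[N:2]/[H]`. A carbon-nitrogen bond forms and a carbon-oxygen bond breaks: this pattern the step shares with the other members of its class, steps that start from one molecule, all from two public data sets, all recomputed alike. Of a structure only the changing bonds, and which of them have an atom in common, decide on membership; 10 non-hydrogen atoms is the largest member's size. The reactant is an open chain that carries no formal charge. At one end of the chain, C3 bears one hydrogen, a double bond to an imine nitrogen with a hydrogen of its own, and a single bond to O6. On its other side, O6 is bonded to a nitrogen that carries a methyl group, and this same nitrogen is bonded to N7. N7 has two bonded neighbours in the reactant: that nitrogen and N2, to which it is doubly bonded. N2 stands at the other end of the chain and bears one hydrogen. O6 and N7 are both neighbours of the methyl-bearing nitrogen, which lies between them. In the step, the C3-O6 bond breaks and the C3-N7 bond forms, taking the imine unit from oxygen across to nitrogen. In the product, N7 has C3 as a new third neighbour and bears a formal positive charge, while O6, now bonded to the methyl-bearing nitrogen alone, bears a formal negative charge. The geometries come from B3LYP-D3(BJ)/def2-SVP; the barriers, electronic energies in the gas phase, count from the minimum at the reactant end of the path. Between B3LYP/def2-SVP and B3LYP-D3(BJ)/def2-SVP this step's barrier moves by -0.3 kcal/mol: from 46.8 kcal/mol to 46.5 kcal/mol. Its class, 120 steps computed alike, has a median of -0.8 kcal/mol for that change, with eight of ten from -1.8 kcal/mol to -0.2 kcal/mol: this step lies inside that span. The class's median move, -0.8 kcal/mol, is smaller than the allowance, so it is the allowance that counts; what carries over to a next step computed alike is the barrier at B3LYP/def2-SVP plus the class's median, with an allowance of 1.0 kcal/mol, as an estimate of the barrier at B3LYP-D3(BJ)/def2-SVP: in the class itself that held for eight of ten or more of the steps. This step's own barriers, 46.8 kcal/mol at B3LYP/def2-SVP and 46.5 kcal/mol at B3LYP-D3(BJ)/def2-SVP, differ by 0.3 kcal/mol; the sum with the median, 46.0 kcal/mol, is 0.5 kcal/mol off, within the allowance; here the barrier at B3LYP/def2-SVP taken as it is lies nearer than the sum. This step is itself among the 120 steps counted.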